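Notes to self. The ring where the bonds change has six atoms at the saddle point of this step, `Br[C:3]([CH:8]=[CH2:1])=[CH2:6].N#Cc1cccc([CH:2]=[O:7])c1>>N#Cc1cccc([C@@H:2]2[CH2:6][C:3](Br)=[CH:8][CH2:1][O:7]2)c1`: C6, C3, C8, C1, O7 and C2. The transition state is exo.

As drawn, from left to right, this step is a hetero-Diels-Alder reaction of a diene with a heterodienophile.

Reading the left side: C6, C3, C8 and C1 make a chain of four carbons, with C6-C3 and C8-C1 drawn double and the bromine on C3. C2 and O7 are the carbon and oxygen of the aldehyde group, and C2 carries the benzene ring with the cyano group. Two bonds form, C6-C2 and C1-O7, and they tie the two ends of the chain to the aldehyde. C6-C3 and C8-C1 each drop to a single bond, C3-C8 rises to a double bond, and C2-O7 drops to a single bond.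

The saddle point and the minima on both sides were optimised at B3LYP-D3(BJ)/def2-SVP, and every other level here is a single point on those geometries. The setting, unless another is named: electronic energy, B3LYP-D3(BJ)/def2-SVP, the gas phase, with a barrier measured from the separated molecules. What does moving to another level do to the barrier of this saddle point? And how high is that barrier at each level?

Start with the single point that changes only the basis set. Set against B3LYP-D3(BJ)/def2-SVP, B3LYP-D3(BJ)/6-31G(d)//B3LYP-D3(BJ)/def2-SVP lowers the barrier, counted from the separated molecules, by 1.1 kcal/mol; both barriers are in electronic energy in the gas phase. Next comes the level that differs in functional and in basis set. Set against B3LYP-D3(BJ)/def2-SVP, ωB97X-D/def2-TZVP//B3LYP-D3(BJ)/def2-SVP raises the barrier, counted from the separated molecules, by 6.4 kcal/mol; both barriers are in electronic energy in the gas phase.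

Now the barriers themselves, with the geometry's own level at the head of the list. On the geometries optimised at B3LYP-D3(BJ)/def2-SVP, the saddle point's and those of the minima on both sides, the barrier in electronic energy above the separated molecules in the gas phase comes to 19.7 kcal/mol at B3LYP-D3(BJ)/def2-SVP, 18.6 kcal/mol at B3LYP-D3(BJ)/6-31G(d) and 26.1 kcal/mol at ωB97X-D/def2-TZVP.

What does the step as a whole come to, product against reactants, at each of these levels? Closing the ring comes with a reaction energy that comes to -25.1 kcal/mol between the separate, relaxed molecules of the two sides, in electronic energy at B3LYP-D3(BJ)/def2-SVP in the gas phase. The first single point gives a reaction energy that comes to -25.2 kcal/mol between the separate, relaxed molecules of the two sides, in electronic energy at B3LYP-D3(BJ)/6-31G(d)//B3LYP-D3(BJ)/def2-SVP in the gas phase. The second single point gives a reaction energy that comes to -25.6 kcal/mol between the separate, relaxed molecules of the two sides, in electronic energy at ωB97X-D/def2-TZVP//B3LYP-D3(BJ)/def2-SVP in the gas phase.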